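On seeing the structures, the forecaster thought of a ring closure in which four electrons move around a loop of four atoms. The open compound `[CH2:2]=[C:6](C)/[C:7](N)=[N:1]/O` carries a methylene end, C2, on C6, and next to it C7 with its amino group, doubly bonded to N1, which bears the hydroxyl group. In the product `C[C:6]1=[C:7](N)[N:1](O)[CH2:2]1` the four atoms N1, C2, C6 and C7 make up a four-membered ring. C2-N1 forms. C6-C2 drops to a single bond, C7-C6 rises to a double bond, and C7-N1 drops to a single bond.

The forecaster reasoned that closing an open conjugated chain to so small a ring would cost conjugation and would leave a product that lies above the starting compound. It reasoned that the amino group on C7 would steady the product somewhat and would give N1 some push toward C2, so that the barrier should stay costly all the same. The forecaster argued that a climb toward such a product should put the transition state late. It expected the two ends to stand close already there, with the new double bond between C6 and C7 mostly in place.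

Now to the geometry that the calculation gives for the four-membered ring of reacting atoms. The saddle point shows C2-N1 at 1.97 Å at the transition state, and the finished ring has C2-N1 at 1.51 Å at the product end of the path. A word on the bookkeeping of electrons: the charges are IAO charges and the bond orders are of Wiberg's kind, in the IAO basis, at B3LYP-D3(BJ)/def2-SVP. For the new link the calculation gives a bond order of 0.59 for C2-N1 at the transition state, and C2-N1 stands at 59% of its change in bond order. Around the rest of the ring it finds a bond order of 1.29 for C6-C2, a bond order of 1.41 for C7-C6 and a bond order of 1.28 for C7-N1. As for the course of events, along the path the bonds change in one stage. The two ends that meet can also be followed by their charges. The calculation gives C2 with a charge of -0.28 e at the reactant end of the path and N1 with a charge of -0.21 e. At the saddle point it gives C2 with a charge of -0.16 e at the transition state and N1 with a charge of -0.15 e.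

What remains is the cost of getting there. On the convention: unless something else is named, an energy here is an electronic energy at ωB97M-V/def2-TZVP on geometries from B3LYP-D3(BJ)/def2-SVP in the gas phase, and a barrier is counted from the minimum at the reactant end of the path. The calculation gives a barrier of 45.2 kcal/mol in electronic energy above the minimum at the reactant end of the path at ωB97M-V/def2-TZVP//B3LYP-D3(BJ)/def2-SVP in the gas phase. For the whole step it gives a reaction energy of 24.5 kcal/mol in electronic energy between the minima at the two ends of the path at ωB97M-V/def2-TZVP//B3LYP-D3(BJ)/def2-SVP in the gas phase.

The guesses can now be taken one at a time. On the height of the climb, the blind forecast of 44.0 kcal/mol for the barrier in electronic energy above the minimum at the reactant end of the path at ωB97M-V/def2-TZVP//B3LYP-D3(BJ)/def2-SVP in the gas phase came out 1.2 kcal/mol too low, which counts as a hit. On the distance between the closing ends, the blind forecast of 2.02 Å for C2-N1 at the transition state came out 0.05 Å too long, which counts as a hit. On where the saddle point lies along the path, the blind forecast that the transition state would be late does not hold: this is a central transition state.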